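Take this step: `[CH:2]#[N+:9][CH2-:4].COc1cccc(C[C:1]#[CH:3])c1>>COc1cccc(C[C:1]2=[CH:3][CH:2]=[N:9][CH2:4]2)c1`. The bonds to make are C2-C3 and C4-C1, and no bond is drawn as breaking. Look at the left-hand side. C2 is the carbon triply bonded to N9, which carries the positive formal charge, and C4 is the methylene end with the negative one. C1 and C3 are the alkyne carbons: C1 bears the methylene link to the benzene ring with its methoxy group, and C3 bears a hydrogen. C3-C1 and C2-N9 are each drawn as a triple bond on the left and a double bond on the right. The product carries a new five-membered ring.

The step drawn here, read from left to right, is a 1,3-dipolar cycloaddition of a nitrile ylide to an alkyne.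

How high is the barrier of this step? And when somebody quotes you a barrier for it, what exactly is being quoted? Let us fix a convention. What follows is electronic energy at ωB97M-V/def2-TZVP on geometries from B3LYP-D3(BJ)/def2-SVP in the gas phase, with each barrier counted from the separated molecules, wherever nothing else is named. On that footing, the step has an 8.7 kcal/mol barrier at ωB97M-V/def2-TZVP//B3LYP-D3(BJ)/def2-SVP in the gas phase, in electronic energy, above the separated molecules.

Now keep the same saddle point and walk through the kinds of energy. What do you get once zero-point energy comes in? The calculation gives a 9.9 kcal/mol barrier at ωB97M-V/def2-TZVP//B3LYP-D3(BJ)/def2-SVP in the gas phase, in electronic energy with zero-point energy, above the separated molecules. Enthalpy brings a 9.4 kcal/mol barrier at ωB97M-V/def2-TZVP//B3LYP-D3(BJ)/def2-SVP in the gas phase, in enthalpy, above the separated molecules. Free energy brings a 21.6 kcal/mol barrier at ωB97M-V/def2-TZVP//B3LYP-D3(BJ)/def2-SVP in the gas phase, in free energy (harmonic, 1 atm), above the separated molecules. Treat the low modes after Grimme and you have a 22.2 kcal/mol barrier at ωB97M-V/def2-TZVP//B3LYP-D3(BJ)/def2-SVP in the gas phase, in free energy (low modes after Grimme, 1 atm), above the separated molecules.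

A standard state is the fixed reference pressure or concentration at which every species is taken when a free energy is quoted, and for dissolved molecules that reference is a concentration. With that reference, the harmonic treatment comes to a 19.7 kcal/mol barrier at ωB97M-V/def2-TZVP//B3LYP-D3(BJ)/def2-SVP in the gas phase, in free energy (harmonic, 1 M), above the separated molecules. The low-mode treatment comes to a 20.3 kcal/mol barrier at ωB97M-V/def2-TZVP//B3LYP-D3(BJ)/def2-SVP in the gas phase, in free energy (low modes after Grimme, 1 M), above the separated molecules.

What about the level of theory, on the same geometries? With the saddle point and the minima on both sides kept as optimised at B3LYP-D3(BJ)/def2-SVP, the barrier in electronic energy above the separated molecules in the gas phase comes to 6.2 kcal/mol at B3LYP-D3(BJ)/def2-SVP, 7.7 kcal/mol at M06-2X/6-311+G(d,p), 6.7 kcal/mol at M06-2X/6-31G(d), 6.3 kcal/mol at PBE0-D3(BJ)/def2-TZVP and 8.7 kcal/mol at ωB97M-V/def2-TZVP. Now set each one against the level that made the geometries. Going from B3LYP-D3(BJ)/def2-SVP to M06-2X/6-311+G(d,p)//B3LYP-D3(BJ)/def2-SVP, in electronic energy in the gas phase, raises the barrier, counted from the separated molecules, by 1.5 kcal/mol. Next, going from B3LYP-D3(BJ)/def2-SVP to M06-2X/6-31G(d)//B3LYP-D3(BJ)/def2-SVP, in electronic energy in the gas phase, moves the barrier, counted from the separated molecules, by 0.5 kcal/mol: the two values count as about the same. And going from B3LYP-D3(BJ)/def2-SVP to PBE0-D3(BJ)/def2-TZVP//B3LYP-D3(BJ)/def2-SVP, in electronic energy in the gas phase, moves the barrier, counted from the separated molecules, by 0.1 kcal/mol: the two values count as about the same.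

What does a continuum medium do? Going from the gas phase to a conductor-like polarizable continuum model of acetonitrile at B3LYP-D3(BJ)/def2-SVP, in electronic energy, raises the barrier, counted from the separated molecules, by 2.7 kcal/mol. With the second model of that solvent, going from the gas phase to the SMD (solvation model based on density) continuum model of acetonitrile at B3LYP-D3(BJ)/def2-SVP, in electronic energy, raises the barrier, counted from the separated molecules, by 2.4 kcal/mol. Turning to the other solvent, going from the gas phase to a conductor-like polarizable continuum model of toluene at B3LYP-D3(BJ)/def2-SVP, in electronic energy, raises the barrier, counted from the separated molecules, by 1.5 kcal/mol. And with its second model, going from the gas phase to the SMD (solvation model based on density) continuum model of toluene at B3LYP-D3(BJ)/def2-SVP, in electronic energy, raises the barrier, counted from the separated molecules, by 1.3 kcal/mol.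

Where does the step lead? The step has a reaction energy of -86.7 kcal/mol at B3LYP-D3(BJ)/def2-SVP in the gas phase, in electronic energy, between the minima at the two ends of the path. It also has a reaction energy of -90.2 kcal/mol at ωB97M-V/def2-TZVP//B3LYP-D3(BJ)/def2-SVP in the gas phase, in electronic energy, between the minima at the two ends of the path.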